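Start with what sits on the reacting atoms in the step as drawn: `CC(C)(C)O[C@H:3]([O:2][CH:9]=[CH2:8])[CH:4]=[CH2:6]>>CC(C)(C)O/[CH:3]=[CH:4]/[CH2:6][CH2:8][CH:9]=[O:2]`. The step drawn here, read from left to right, is a Claisen-type [3,3]-sigmatropic rearrangement of an allyl vinyl or allyl aryl ether, sulfide or amine.

The reactant is an open chain, and neither drawn molecule has a ring. C3 holds one hydrogen, a tert-butoxy oxygen, O2 and C4, and it is drawn as a stereocentre with a defined configuration. C4 carries one hydrogen and is double-bonded to C6, a methylene end. O2 is bonded to C9, which carries one hydrogen and is double-bonded to C8, the second methylene end. So C3, C4 and C6 make up the allyl part, and O2, C9 and C8 make up the vinyl part. The tert-butoxy group stands outside the six labelled atoms, and its oxygen stays on C3. Beyond that group, the labelled carbons carry hydrogens alone.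

One bond forms and one breaks. C8-C6 forms between the two methylene ends, and O2-C3 breaks. C9-O2 rises to a double bond and C3-C4 rises to a double bond. C8-C9 drops to a single bond and C4-C6 drops to a single bond. At the saddle point the reacting atoms form a ring of six atoms, a chair.

In the product C9 is an aldehyde carbon with O2 as its carbonyl oxygen. C3 now bears the tert-butoxy oxygen, one hydrogen and a trans double bond to C4, which makes an enol ether, and the drawn stereocentre is gone. C6 and C8 are neighbouring methylene groups in the new chain.

Counted from the reactant at its lowest located minimum: electronic energies, gas phase, geometries from B3LYP-D3(BJ)/def2-SVP throughout. This step's barrier is 29.3 kcal/mol at M06-2X/def2-TZVP and 28.2 kcal/mol at ωB97M-V/def2-TZVP: it moves by -1.1 kcal/mol. Over 2,091 steps of the class, computed alike, that change has a median of -1.1 kcal/mol; its middle eight tenths run from -1.6 kcal/mol to -0.2 kcal/mol: this step lies inside that span. The barrier at M06-2X/def2-TZVP with the class's median added came within 0.9 kcal/mol of the barrier at ωB97M-V/def2-TZVP in eight of ten or more of these steps: allow for as much on a next step of the class. For this step too the sum came within the allowance: 28.2 kcal/mol, 0.0 kcal/mol from its barrier at ωB97M-V/def2-TZVP.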